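Here is the step, and you begin with the bonds: `[Au+:2]<-1(<-[P:1](C2CCCCC2)(c2ccccc2-c2c(OC)cccc2OC)C2CCCCC2)<-[C:3](c2c([NH2:4])c(ccc2)SCc2ccc(cc2)Cl)#[C:5]1C>>[Au:2](<-[P:1](c1c(-c2c(OC)cccc2OC)cccc1)(C1CCCCC1)C1CCCCC1)[C:3]1c2c(c(ccc2)SCc2ccc(Cl)cc2)[NH2+:4][C:5]=1C`. As drawn, C5-N4 forms while Au2-C5 breaks. What happens here is the closure of a five-membered ring by a neighbouring heteroatom on a gold-bound alkyne. What sits on the metal? The ligands of Au2 at the start include a dimethoxybiphenylyl dicyclohexylphosphine. Au2 also holds the alkyne C3-C5 side-on, and C5 carries a methyl group. Now follow the aryl group on C3: its benzene ring bears the amino nitrogen N4 on the neighbouring carbon, and further round it bears a sulfur linked to a chlorobenzyl group. The system holds a single positive charge overall, with no counterion. In the final drawing, N4 keeps its hydrogens and carries the positive charge, the new ring shares an edge with the benzene ring, and Au2 stays on P1 and C3. Both geometries and energies were obtained with a neural network potential named OrbMol v2. The drawing leaves the shape along the way open, so take it atom by atom. How far has N4 still to travel? C5-N4 passes from 2.27 Å in the transition structure to 1.51 Å at the end. And how firmly does gold hold C5? At the transition state Au2-C5 measures 2.76 Å; it is 2.30 Å at the start and 3.08 Å at the end. What does the other alkyne carbon do meanwhile? Au2-C3 goes from 2.27 Å through 2.11 Å in the transition structure to 2.06 Å. Does the alkyne bond stretch? C3-C5 reads 1.26 Å in the transition structure, against 1.23 Å at the start and 1.34 Å at the end. How does gold swing on C3? The angle Au2-C3-C5 goes from 75° at the start to 108° at the transition state and to 129° at the end. And the axis through the metal? The angle P1-Au2-C3 is 172° both at the saddle point and at the end. Now turn to the energies. OrbMol v2 approximates ωB97M-V/def2-TZVPD, and a small network taught at this level on similar steps corrected the electronic energies. The electronic energies hold no zero-point energy. Values are gas-phase electronic energy, counted from the starting form. To reach the saddle point, you must cross a barrier that comes to 13.4 kcal/mol. The barrier rests on a single initial conformer. Counted from the start, the final form is 9.6 kcal/mol lower. The ring-closed gold complex then sits behind a barrier of 23.0 kcal/mol for the way back. Only this step of the cycle was computed.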